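The forecaster thought at once of an alkyl group handed from one nitrogen to the other over a short unsaturated frame. What can be read off the drawn structures is this. The reactant `C[N:6](/[C:1](O)=[N:3]/N)[CH2:9]C` has the methylene carbon C9 of an ethyl group bonded to N6, which also bears a methyl group. N6 is singly bonded to C1. C1 bears a hydroxyl group and is doubly bonded to N3, and N3 bears an amino group. In the product `C/[N:6]=[C:1](\O)[N:3](N)[CH2:9]C` the ethyl group stands on N3 beside the amino group. Between the two pictures C9-N6 breaks and C9-N3 forms. N3-C1 drops to a single bond, and C1-N6 rises to a double bond. The reacting atoms C9, N6, C1 and N3 make up a ring of four atoms at the transition state.

The forecaster pictured the migrating carbon bound weakly to both nitrogens at once in that small ring. It reasoned that a saturated primary carbon could not adapt its bonding orbital to such a bridge. The forecaster judged the geometry forced by the short frame to be electronically unfavourable, so the barrier should be very high. It thought that the lone pairs of the hydroxyl and amino groups might lend some stabilisation, but it thought that they could not remove the mismatch. The forecaster argued that the two sides were close isomers, so the energy change between them should be small. A small energy change and a bridge that looked symmetric should, in the forecaster's view, give a central transition state. The forecaster expected the migrating carbon to stand about equally distant from the two nitrogens. Both distances should then be stretched beyond a normal single bond, and they should stay short of a non-bonded separation.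

Geometry comes before energy in the calculated results. The saddle point shows 2.24 Å for C9-N6 and 2.22 Å for C9-N3 at the transition state. For the electronic description, the bond orders are of Wiberg's kind, in the IAO basis and the charges are IAO charges, at B3LYP-D3(BJ)/def2-SVP on the data set's geometries. The two bonds to the migrating carbon appear with a C9-N6 bond order of 0.37 at the transition state and a C9-N3 bond order of 0.37. Within the frame the calculation gives an N3-C1 bond order of 1.34 and a C1-N6 bond order of 1.46. On how far each bond to the ethyl carbon has changed: C9-N6 has made 63% of its change in bond order, and C9-N3 has made 38% of its change in bond order. For the pair as a whole, the two forming and breaking bonds have made 51% of their change in bond order on average. The charges found are a charge of -0.09 e on C9, a charge of -0.34 e on N3 and a charge of -0.37 e on N6.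

A convention is needed for the energies: what follows is electronic energy at B3LYP-D3/TZVP in the gas phase wherever nothing else is named, with each barrier counted from the reactant as the data set optimised it on its own. The saddle point and the energies, at B3LYP-D3/TZVP, come from the RGD1 data set, which assigned the saddle point to this reaction with a trained classifier and reports no path followed from it at a DFT level; ours, on the data set's geometries, are the bond orders and charges, at B3LYP-D3(BJ)/def2-SVP. The data set lists this step in the opposite direction: the side told here as the reactant is the one that it lists as the product, and the barrier told here is counted from the data set's own energies of the saddle point and of that side. For the shift of the ethyl group the calculation gives a barrier of 61.5 kcal/mol in electronic energy at B3LYP-D3/TZVP in the gas phase (above the reactant as the data set optimised it on its own). The two isomers are separated by a -1.4 kcal/mol reaction energy in electronic energy at B3LYP-D3/TZVP in the gas phase (between the molecules of the two sides, each as the data set optimised it on its own). For the way back the calculation gives a reverse barrier in electronic energy at B3LYP-D3/TZVP in the gas phase (above the product as the data set optimised it on its own) that comes to 62.9 kcal/mol.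

The verdicts can now be taken item by item. On the height of the barrier: the blind forecast of 58.0 kcal/mol for the barrier in electronic energy at B3LYP-D3/TZVP in the gas phase (above the reactant as the data set optimised it on its own) came out 3.5 kcal/mol too low. On the position of the transition state: the blind forecast that the transition state would be central holds: the transition state is central. On the breaking bond: the blind forecast of 2.05 Å for C9-N6 at the transition state came out 0.19 Å too short. On the forming bond: the forecast of 2.05 Å for C9-N3 came out 0.17 Å too short.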